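The question: for the step `COC[C@@H:8]1[CH:1]=[C:4](OC)[C:2]1=O>>COC/[CH:8]=[CH:1]/[C:4](OC)=[C:2]=O`, which bonds change, where on the path does the transition state lie, and how high is the barrier?

At the reactant end of the path stands `COC[C@@H:8]1[CH:1]=[C:4](OC)[C:2]1=O`, with every bond of the ring in place as drawn. The ring has four members, all of them carbon. Going round it, C8 carries the methoxymethyl group and one hydrogen, C1 carries one hydrogen and a double bond to C4, C4 carries the methoxy group, and C2 is the carbonyl carbon, joined to C4 and to C8.

As drawn, from left to right, this step is an electrocyclic ring opening of a cyclobutenone to a vinylketene.

The product side is `COC/[CH:8]=[CH:1]/[C:4](=[C:2]=O)OC`, an open chain with the ring gone. C8 keeps the methoxymethyl group, C4 keeps the methoxy group, and C2 keeps its oxygen. Setting the two drawings side by side gives the list of changes. C2-C8 breaks. C1-C8 rises to a double bond. C4-C1 drops to a single bond. C2-C4 rises to a double bond. So one bond breaks, no bond forms, and three bonds change their order.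

What the drawings leave open is the energy along the way and the place of the transition state. Where in the stretch of changing bonds does the transition state lie? How high does it stand? Does the path run in one stage or in several?

Two conventions come with the answer. For what comes next, barriers are counted from the minimum at the reactant end of the path; unless something else is named they are given in electronic energy, in the gas phase, at B3LYP-D3(BJ)/def2-SVP. The bond orders are of Wiberg's kind, in the IAO basis and the charges are IAO charges.

On the climb the pair of atoms to look at is C2 and C8, the two ends of the breaking bond: 26% into the stretch of the path in which the bonds change, the electronic energy at B3LYP-D3(BJ)/def2-SVP in the gas phase stands at 17.6 kcal/mol above the minimum at the reactant end of the path; C2-C8 is 1.84 Å long (bond order 0.75).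

The next place to look at is the top of the climb, where the molecule passes the saddle point. In the calculation, the transition state comes at 58% of the stretch of the path in which the bonds change. Judged by how far the bond changes have come, the transition state is late. The height of that saddle point comes out as a 28.0 kcal/mol barrier in electronic energy above the minimum at the reactant end of the path at B3LYP-D3(BJ)/def2-SVP in the gas phase, with a 31.7 kcal/mol barrier in electronic energy above the minimum at the reactant end of the path at ωB97M-V/def2-TZVP//B3LYP-D3(BJ)/def2-SVP in the gas phase beside it.

Which point marks the midway of the breaking bond? C2-C8 is half changed at 51% of the stretch of the path in which the bonds change. As for the shape of the climb, the path runs in one stage.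

Past the saddle point the same two atoms remain the ones to look at: 75% into the stretch of the path in which the bonds change, the electronic energy at B3LYP-D3(BJ)/def2-SVP in the gas phase stands at 24.9 kcal/mol above the minimum at the reactant end of the path; C2-C8 is 2.40 Å long (bond order 0.19).

The point at 75% of that stretch is not the path's end: its energy stands 14.7 kcal/mol above the minimum at the product end of the path. The step has a reaction energy of 10.2 kcal/mol in electronic energy between the minima at the two ends of the path at B3LYP-D3(BJ)/def2-SVP in the gas phase.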